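The bonds at stake in `[N:4]1(Cc2ccccc2C1)[C@H](C(=O)OC)CC(C)C.[CH3:8][Br:5]>>c12C[N+:4]([C@H](C(=O)OC)CC(C)C)([CH3:8])Cc1cccc2.[Br-:5]` are N4-C8, which forms, and C8-Br5, which breaks. As drawn, the step is a halide displacement at carbon by a tertiary amine. The substrate contains a five-membered ring fused to a benzene ring. N4 carries three carbon substituents in the substrate and four in the product, where it bears a formal positive charge, and Br5 appears as bromide, with a formal negative charge. The two reactants are neutral, and the two products carry opposite charges. How high is the saddle point between these two sides? In which kind of energy is that height quoted, and from which zero is it counted? To fix the terms, counting starts at the separated molecules, with gas-phase electronic energy, unless said otherwise. The source of both geometries and energies is OrbMol v2, which is a neural network potential. The saddle point has a barrier that comes to 23.2 kcal/mol above the separate molecules, in electronic energy. Free energy is the next kind to place. The treatment of low modes after Grimme gives each vibration an entropy between that of a harmonic oscillator and that of a free rotor, closer to the rotor the softer the vibration, and leaves zero-point energy and enthalpy harmonic. In free energy the same saddle point has a barrier that comes to 36.3 kcal/mol above the separate molecules, in free energy (1 atm, 298 K, Grimme's treatment of low modes). Free energy instead of electronic energy raises the barrier counted from the isolated molecules by 13.1 kcal/mol. The zero is a separate matter. The substrate and the bromomethane are two partners, and for two partners a barrier has two zeros. In electronic energy the second zero gives a barrier that comes to 30.5 kcal/mol above the partners' complex, in electronic energy. From the complex of the two partners the electronic barrier is 7.3 kcal/mol higher than from the separate molecules. In free energy the second zero gives a barrier that comes to 32.1 kcal/mol above the two partners' complex, in free energy. The path started from one initial conformer. The potential was built to copy ωB97M-V in def2-TZVPD.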